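`C[N-:5][N+:2]#[C:3]C(F)(F)F.C[Si](C)(C)C[C:7]#[CH:6]`

Start with the ring. Five atoms make it: N5, N2, C3, C7 and C6. I write the step down: `C[N-:5][N+:2]#[C:3]C(F)(F)F.C[Si](C)(C)C[C:7]#[CH:6]>>C[Si](C)(C)C[c:7]1[c:3](C(F)(F)F)[n:2][n:5](C)[cH:6]1`

The step drawn here, read from left to right, is a 1,3-dipolar cycloaddition of a nitrile imine to an alkyne.

Now I read the left side. In `C[N-:5][N+:2]#[C:3]C(F)(F)F`, N5 carries a methyl group and the formal negative charge. N2 carries the formal positive charge. N2 is triple-bonded to C3, and C3 carries the trifluoromethyl group. That gives me a chain of three atoms: N5, N2, C3. In `C[Si](C)(C)C[C:7]#[CH:6]`, C7 and C6 share a triple bond. C6 is the terminal carbon and bears a hydrogen. C7 carries a methylene group, and that methylene carries the trimethylsilyl group.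

Then the right side. In `C[Si](C)(C)C[c:7]1[c:3](C(F)(F)F)[n:2][n:5](C)[cH:6]1` I count a five-membered ring with two adjacent nitrogens. The trifluoromethyl group stands on C3, next to N2. The silylmethyl arm stands on C7, next to C3. The methyl group stands on N5, and C6 bears the one ring hydrogen.

I compare the two sides. Two bonds form: C3-C7 and N5-C6. C3 pairs with C7 and N5 pairs with C6, so the ring closes. C3-N2 and C7-C6 are triple as drawn on the left. Both are ring bonds on the right.

I fix my terms now. Unless the sentence names something else, read every energy as electronic energy at B3LYP-D3(BJ)/def2-SVP in the gas phase and every barrier as measured from the complex of the two partners. Also, by bond order is meant the Wiberg bond order in the IAO basis.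

Now I walk the path from the reactant end. C3-C7 and N5-C6 are my two gauges. At 2% of the stretch of the path in which the bonds change, the electronic energy at B3LYP-D3(BJ)/def2-SVP in the gas phase is 7.9 kcal/mol above the complex of the two partners, with C3-C7 at 2.60 Å (bond order 0.07), N5-C6 at 2.62 Å (0.07).

Where does the transition state lie? The transition state is reached at 20% of the stretch of the path in which the bonds change.

How high is it? The calculation gives a barrier of 10.4 kcal/mol above the complex of the two partners, in electronic energy at B3LYP-D3(BJ)/def2-SVP in the gas phase. Right beside it stands a barrier of 13.2 kcal/mol above the complex of the two partners, in electronic energy at ωB97M-V/def2-TZVP//B3LYP-D3(BJ)/def2-SVP in the gas phase.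

How far have the two forming bonds come at that point? The two forming bonds have made 16% of their change in bond order at the transition state, on average: by that measure (under 40% early, over 60% late) it is early; where it lies on the way, in per cent of the stretch, is another measure.

I note one plain statement and move on. Along the path the bonds change in one stage.

Back to C3-C7 and N5-C6. At 74% of the stretch of the path in which the bonds change, the electronic energy at B3LYP-D3(BJ)/def2-SVP in the gas phase is 50.0 kcal/mol below the complex of the two partners, with C3-C7 at 1.64 Å (bond order 1.02), N5-C6 at 1.78 Å (0.91).

The path goes on beyond the point at 74% of that stretch: the energy there is still 58.6 kcal/mol above the minimum at the product end of the path. The step as drawn has a reaction energy of -108.6 kcal/mol between the minima at the two ends of the path, in electronic energy at B3LYP-D3(BJ)/def2-SVP in the gas phase.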